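In `CC(C)C[C@H:3]1[CH2:2][C@@H:7]2[CH:8]=[CH:11][C@H:1]1[CH:10]=[CH:5]2>>CC(C)C[CH:3]=[CH2:2].[cH:7]1[cH:8][cH:11][cH:1][cH:10][cH:5]1`, an isobutyl group and one hydrogen sit on C3, two hydrogens sit on its neighbour C2, and one hydrogen sits on each of C1 and C7. The step drawn here, read from left to right, is a retro-Diels-Alder loss of an alkene from a bicyclooctadiene to an arene. In the reactant, C1 and C7 are the bridgeheads, joined by three two-carbon bridges: a saturated one through C3 and C2, one through C11 and C8, and one through C10 and C5, the last two each drawn with a carbon-carbon double bond. C3 is bonded to C1, and C2 to C7. C7-C2 breaks and C1-C3 breaks. C3-C2 rises to a double bond in the alkene `[CH2:2]=[CH:3]CC(C)C`, whose methylene end is C2. The remaining six carbons, C7, C8, C11, C1, C10 and C5, make up the six-membered ring of benzene, `[cH:7]1[cH:8][cH:11][cH:1][cH:10][cH:5]1`. C7-C8, C7-C5, C11-C1 and C1-C10, drawn single in the reactant, gain double-bond character. C8-C11 and C10-C5, drawn double in the reactant, stand in the product as ring bonds of benzene. All barriers rest on electronic energies from B3LYP-D3(BJ)/def2-SVP; every barrier is taken from the reactant at its lowest located minimum; every structure stays as optimised in the gas phase; a solvent model changes the energy alone. In the gas phase this step's barrier is 28.3 kcal/mol; in a conductor-like polarizable continuum model of toluene it is 28.1 kcal/mol, a shift of -0.2 kcal/mol with the change of medium. Across the 158 steps counted in this class, the median of the shifts is -0.4 kcal/mol, and -0.6 kcal/mol to -0.1 kcal/mol is the span of eight in ten; this step belongs to those counted and lies within that span. When a further step of the class is taken up, take 0.4 kcal/mol off its barrier in the gas phase to estimate the one in the conductor-like model of toluene; the margin on that is 0.3 kcal/mol (so far does the span reach from its median); the margin takes up the spread of the shift: how near a continuum model comes to a real solvent is another matter; more than half of the median shift is margin here (0.3 kcal/mol of 0.4 kcal/mol): the direction carries to a further step, the size much less so. On the present step 28.3 kcal/mol less 0.4 kcal/mol comes out at 27.9 kcal/mol; computed in the conductor-like model of toluene, the barrier is 28.1 kcal/mol; the gap, 0.2 kcal/mol, lies inside the margin; the barrier in the gas phase, left as it is, lies just as far from the value computed in the conductor-like model of toluene, 0.2 kcal/mol.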